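`C/[N:2]=[C:1](\c1ccc(-c2ccc(Br)cc2)cc1)[N:6]=[N+:8]=[N-:3]`

What happens to N2-N3, C1-N6, N2-C1 and N8-N3 in `C/[N:2]=[C:1](\c1ccc(-c2ccc(Br)cc2)cc1)[N:6]=[N+:8]=[N-:3]>>C[n:2]1[c:1](-c2ccc(-c3ccc(Br)cc3)cc2)[n:6][n:8][n:3]1`?

As drawn, from left to right, this step is an azide-tetrazole ring closure.

Take these four bonds in turn, beginning with N2-N3. The reactant has no link between N2 and N3, and the product has one: N2-N3 forms, and it is the one new bond of the step. Nothing comes apart as drawn, and every atom keeps the neighbours it had in the reactant. The three other bonds named here stay between the same atoms and become part of an aromatic ring. N2-C1 is drawn as a double bond in the reactant and gives up double-bond character. C1-N6 is drawn as a single bond in the reactant and gains double-bond character. N8-N3 is the end link of the azide group, drawn double; it stays double in the product's Kekulé form, but as an aromatic bond it gives up some double-bond character as well. Beyond these four, N6-N8, also drawn double in the reactant, drops to a single bond in that Kekulé form.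

Now look at what sits at these atoms in the reactant. N2 carries a methyl group and is joined to C1 by that double bond. C1 carries two other substituents: N6, the inner nitrogen of the azide group, and a biphenyl group whose outer ring bears a bromine atom para to the link between the rings. The azide group runs N6, N8, N3 as a chain, with a formal positive charge on the central atom N8 and a formal negative charge on the end atom N3.

What is new in the product is a five-membered ring of four nitrogens and one carbon, closed by N2-N3 and made up of C1, N2, N3, N8 and N6. N2 now bears the methyl group as a ring atom, C1 bears the biphenyl group, and the formal charges of the azide group are gone from the drawing.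

The geometries come from B3LYP-D3(BJ)/def2-SVP; the barriers, electronic energies in the gas phase, count from the reactant at its lowest located minimum.

This step's barrier reads 13.0 kcal/mol at B3LYP-D3(BJ)/def2-SVP and 13.7 kcal/mol at B3LYP-D3(BJ)/def2-TZVP, a move by +0.7 kcal/mol.

In its class, 355 steps computed alike, the same change comes to -0.1 kcal/mol in the median and to between -0.5 kcal/mol and +0.7 kcal/mol in eight of ten: this step lies at the upper edge of that span.

Between B3LYP-D3(BJ)/def2-SVP and B3LYP-D3(BJ)/def2-TZVP the class's median move is small, -0.1 kcal/mol: on a next step of this class computed alike it is the allowance that counts: 0.8 kcal/mol around the barrier at B3LYP-D3(BJ)/def2-SVP with the median added, as in eight of ten or more of these steps.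

Held against this step: the sum, 12.9 kcal/mol, lies 0.8 kcal/mol from the barrier at B3LYP-D3(BJ)/def2-TZVP, 13.7 kcal/mol: inside the allowance.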